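Take the labelled step `O=[c:3]1[o:7][c:2](-c2ccccc2)[n:1][n:6]1-c1ccncc1>>O=[C:3]=[O:7].c1ccc([C:2]#[N+:1][N-:6]c2ccncc2)cc1` and read the left side: a phenyl group sits on C2, a pyridyl group sits on N6, and C3 carries the carbonyl oxygen. C2 and C3 are both bonded to O7, and N1 links C2 to N6. That makes a ring of five atoms. On the right the ring is gone. C2-O7 breaks and N6-C3 breaks, two bonds in all. C3-O7 rises to a double bond in the carbon dioxide. The phenyl group stays on C2, the pyridyl group stays on N6, and C2-N1 is drawn as a triple bond, with a plus charge on N1 and a minus charge on N6.

The step drawn here, read from left to right, is a loss of carbon dioxide from a 1,3,4-oxadiazol-2(3H)-one to a nitrile imine.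

Anyone planning work on this ring asks for one number, the barrier, yet that word covers several figures for a single saddle point. How high is that saddle point? How far does the figure move with the kind of energy, and how far with the method?

To start from a fixed footing, what follows is electronic energy at ωB97M-V/def2-TZVP on geometries from B3LYP-D3(BJ)/def2-SVP in the gas phase wherever nothing else is named, with each barrier counted from the reactant at its lowest located minimum. The saddle point of this step has a barrier in electronic energy above the reactant at its lowest located minimum at ωB97M-V/def2-TZVP//B3LYP-D3(BJ)/def2-SVP in the gas phase that comes to 59.2 kcal/mol.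

That is the bare electronic figure, so the other kinds of energy come next. Zero-point energy is the vibrational energy that a molecule keeps even at absolute zero. With that term included, the step shows a barrier in electronic energy with zero-point energy above the reactant at its lowest located minimum at ωB97M-V/def2-TZVP//B3LYP-D3(BJ)/def2-SVP in the gas phase that comes to 55.9 kcal/mol. Seen from the method that made the geometries, going from electronic energy to electronic energy with zero-point energy at B3LYP-D3(BJ)/def2-SVP in the gas phase lowers the barrier, counted from the reactant at its lowest located minimum, by 3.3 kcal/mol.

Enthalpy is the next kind to look at, and the step has a barrier in enthalpy above the reactant at its lowest located minimum at ωB97M-V/def2-TZVP//B3LYP-D3(BJ)/def2-SVP in the gas phase that comes to 56.7 kcal/mol. The matching shift is this: going from electronic energy to enthalpy at B3LYP-D3(BJ)/def2-SVP in the gas phase lowers the barrier, counted from the reactant at its lowest located minimum, by 2.5 kcal/mol.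

Free energy comes with a choice of treatment for the low modes and a choice of standard state. The harmonic treatment gives a barrier in free energy (harmonic, 1 atm) above the reactant at its lowest located minimum at ωB97M-V/def2-TZVP//B3LYP-D3(BJ)/def2-SVP in the gas phase that comes to 54.2 kcal/mol. Going from electronic energy to free energy (harmonic, 1 atm) at B3LYP-D3(BJ)/def2-SVP in the gas phase lowers the barrier, counted from the reactant at its lowest located minimum, by 5.0 kcal/mol. With the low modes after Grimme, the step shows a barrier in free energy (low modes after Grimme, 1 atm) above the reactant at its lowest located minimum at ωB97M-V/def2-TZVP//B3LYP-D3(BJ)/def2-SVP in the gas phase that comes to 54.9 kcal/mol. Going from electronic energy to free energy (low modes after Grimme, 1 atm) at B3LYP-D3(BJ)/def2-SVP in the gas phase lowers the barrier, counted from the reactant at its lowest located minimum, by 4.3 kcal/mol. Then the standard state changes: the harmonic treatment has a barrier in free energy (harmonic, 1 M) above the reactant at its lowest located minimum at ωB97M-V/def2-TZVP//B3LYP-D3(BJ)/def2-SVP in the gas phase that comes to 54.2 kcal/mol, and the Grimme treatment has a barrier in free energy (low modes after Grimme, 1 M) above the reactant at its lowest located minimum at ωB97M-V/def2-TZVP//B3LYP-D3(BJ)/def2-SVP in the gas phase that comes to 54.9 kcal/mol.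

Now keep the geometries and change the method. The barrier in electronic energy above the reactant at its lowest located minimum in the gas phase, always with the saddle point and the minima on both sides as optimised at B3LYP-D3(BJ)/def2-SVP, comes to 52.8 kcal/mol at B3LYP-D3(BJ)/def2-SVP, 49.7 kcal/mol at B3LYP-D3(BJ)/def2-TZVP, 56.7 kcal/mol at ωB97X-D/6-311+G(d,p) and 59.2 kcal/mol at ωB97M-V/def2-TZVP. Two of these figures can be set against the geometry's own method. Going from B3LYP-D3(BJ)/def2-SVP to B3LYP-D3(BJ)/def2-TZVP//B3LYP-D3(BJ)/def2-SVP, in electronic energy in the gas phase, lowers the barrier, counted from the reactant at its lowest located minimum, by 3.1 kcal/mol. Going from B3LYP-D3(BJ)/def2-SVP to ωB97X-D/6-311+G(d,p)//B3LYP-D3(BJ)/def2-SVP, in electronic energy in the gas phase, raises the barrier, counted from the reactant at its lowest located minimum, by 3.9 kcal/mol.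

Where does the step lead once the ring has opened into its two products? The path closes with a reaction energy of 35.6 kcal/mol in electronic energy between the minima at the two ends of the path at B3LYP-D3(BJ)/def2-SVP in the gas phase. The path also carries a reaction energy of 42.0 kcal/mol in electronic energy between the minima at the two ends of the path at ωB97M-V/def2-TZVP//B3LYP-D3(BJ)/def2-SVP in the gas phase.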